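`C[CH:4]=[N+:3]=[N-:1].C[C:5](Oc1ccccc1)=[CH2:7]`

Let us begin with what stands on the board. In the diazo partner, C4 carries a methyl group and a hydrogen and is joined to N3, the central nitrogen, which is joined in turn to N1 at the end of the chain. N3 bears the formal positive charge and N1 the formal negative charge. In the alkene, C5 carries a methyl group and, through its oxygen, the phenoxy group, and C7 is a methylene end. The reaction as drawn is `C[CH:4]=[N+:3]=[N-:1].C[C:5](Oc1ccccc1)=[CH2:7]>>C[C@H:4]1[N:3]=[N:1][CH2:7][C@@:5]1(C)Oc1ccccc1`.

The step drawn here, read from left to right, is a 1,3-dipolar cycloaddition of a diazo compound to an alkene.

Now we read the drawing from left to right. Two bonds form, C4-C5 and N1-C7. C4-N3 and C5-C7 are drawn double on the left, and each drops to a single bond on the right. The product holds a ring of five atoms, two of them nitrogens. The formal charges on N3 and N1 are gone. C5 ends up carrying four neighbours: the methyl group, the phenoxy oxygen, C4 and C7. The phenyl ring stays as drawn on both sides.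

That leaves us with open questions, and we need two conventions to put them. For the energies, the level is B3LYP-D3(BJ)/def2-SVP in the gas phase, the energies are given in electronic energy and a barrier is counted from the complex of the two partners, unless something else is named. For the bonds, by bond order is meant the Wiberg bond order in the IAO basis.

Where on the path does the transition state lie? The transition state lies at 41% of the stretch of the path in which the bonds change. And how far have the two forming bonds come at that point? Early or late is judged here by the bond orders: on average the two forming bonds have come 34% of their way at the transition state (early under 40%, late over 60%), which makes it early; the place on the way, in per cent of the stretch, is a second measure. How high does the transition state stand? The calculation gives an 18.4 kcal/mol barrier above the complex of the two partners, in electronic energy at B3LYP-D3(BJ)/def2-SVP in the gas phase. Beside it stands a 20.7 kcal/mol barrier above the complex of the two partners, in electronic energy at ωB97M-V/def2-TZVP//B3LYP-D3(BJ)/def2-SVP in the gas phase. The path has a single stage.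

Our eyes go next to C4-C5 and N1-C7, the two new bonds. 51% of the way along the stretch of the path in which the bonds change, the electronic energy at B3LYP-D3(BJ)/def2-SVP in the gas phase lies 16.9 kcal/mol above the complex of the two partners; C4-C5 measures 2.12 Å (bond order 0.49), N1-C7 measures 2.16 Å (0.46). We stay with C4 and C5, and with N1 and C7. 97% of the way along that stretch, the energy lies at -17.2 kcal/mol; C4-C5 measures 1.64 Å (bond order 0.91), N1-C7 measures 1.65 Å (0.91). From the point at 97% of that stretch the energy has 8.5 kcal/mol yet to fall to the minimum at the product end of the path. The step carries a -25.7 kcal/mol reaction energy between the minima at the two ends of the path, in electronic energy at B3LYP-D3(BJ)/def2-SVP in the gas phase. B3LYP-D3(BJ)/def2-SVP puts this step's reaction energy too high: on the same geometries ωB97M-V/def2-TZVP gives -33.5 kcal/mol.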